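Read the reacting atoms off `C[C:9]1([N+:2]#[C-:8])CO1>>C[C:9]1([C:8]#[N:2])CO1`: C9 bears a methyl group and an isocyano group, and it is the nitrogen of that group, N2, that is bonded to C9. What changes in this step is this: a carbon-carbon bond forms and a carbon-nitrogen bond breaks; the class of this step holds steps that start from one molecule, taken from a public data set and computed anew, that share one pattern of such changes with it. For the class it counts which bonds change and which of them share an atom, nothing else in the molecule; no member has more than 10 non-hydrogen atoms.

The reactant is a small epoxide, a three-membered ring of two carbons and one oxygen. One ring carbon is a methylene with two hydrogens; the other is C9, which has four neighbours: the ring oxygen, the ring methylene, the methyl carbon and N2. N2 has two neighbours, C9 and C8, and a triple bond joins it to C8. C8 is the end atom of the group, bonded to N2 alone. As drawn, N2 bears a formal positive charge and C8 a formal negative charge, while the molecule as a whole is neutral. In the step, C9-N2 breaks and C9-C8 forms. Both bonds meet at C9, the atom that exchanges one neighbour for another, N2 for C8, and the two atoms exchanged belong to one and the same group. Reactant and product are isomers, with the same atoms in a different connection. The product is a nitrile: C9 now bears a cyano group through C8, N2 is the end atom, bonded to C8 alone, and both atoms are free of formal charge.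

Measured from the minimum at the reactant end of the path, the two barriers share one level, B3LYP-D3(BJ)/def2-SVP, which also gave geometries and harmonic frequencies; the gas counts as ideal, 1 atm, 298.15 K; in this class one molecule passes through the saddle point. A free energy of activation holds more than the electronic barrier: the changes in zero-point energy and thermal enthalpy, and the entropy change times minus the temperature. This step's barrier is 42.6 kcal/mol in electronic energy and 41.2 kcal/mol in free energy: a correction of -1.4 kcal/mol. 135 steps of the class are counted: their median correction is -1.6 kcal/mol, and four of five run from -3.1 kcal/mol to -0.2 kcal/mol; this step's correction lies inside that range. With only the electronic barrier of a further step in hand: take off 1.6 kcal/mol, keep 1.5 kcal/mol as margin; at least four of five counted steps lay inside. Applied here the rule yields 41.0 kcal/mol, the calculation 41.2 kcal/mol; that leaves 0.2 kcal/mol, which is inside the margin.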